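Let me read the drawing. The cyano member is `N#C[C:3](C#N)=[CH:7][CH2:1][N:5]=[N+:2]=[N-:6]>>N#C[C:3](C#N)([CH:7]=[CH2:1])[N:6]=[N+:2]=[N-:5]`. C3 carries two cyano groups and a double bond to C7. C7 is joined to C1, and C1 holds the azide chain through N5. The propyl member is `CCC[C:3](CCC)=[CH:7][CH2:1][N:5]=[N+:2]=[N-:6]>>CCC[C:3](CCC)([CH:7]=[CH2:1])[N:6]=[N+:2]=[N-:5]`. It has the same chain and the same atom labels, with two propyl groups on C3. That is the one change.

Now the bonds. N6-C3 forms. N5-C1 breaks. C1-C7 rises to a double bond, and C7-C3 drops to a single bond. The azide chain ends up on C3, attached through N6, and N5 becomes its terminal nitrogen. The varied groups sit on C3 itself, an atom that gains a bond. C1, at the other end of the allyl unit, carries the same hydrogens in both members and stands two bonds away from C3.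

I have three questions. How high is the barrier with each pair of groups? What happens at C3 and N6, where the new bond forms? What happens at N5, at the other end of the chain?

Energies come first, and I fix their convention: the level here is ωB97M-V/def2-TZVP//B3LYP-D3(BJ)/def2-SVP in the gas phase and the kind of energy electronic energy, save where another is named; a barrier is measured from the reactant at its lowest located minimum. The calculation settles the barrier question: from the cyano member to the propyl member the barrier in electronic energy above the reactant at its lowest located minimum at ωB97M-V/def2-TZVP//B3LYP-D3(BJ)/def2-SVP in the gas phase goes down by 10.4 kcal/mol, from 35.2 kcal/mol to 24.8 kcal/mol.

Now I look inside each transition state. For the terms I use here, by bond order is meant the Wiberg bond order in the IAO basis, by charge the IAO charge, at B3LYP-D3(BJ)/def2-SVP. I start at C3, the atom with the varied groups. In the calculation, the charge on C3 at the transition state of the propyl member, 0.14 e, is more positive than that at the transition state of the cyano member, 0.03 e. I move to N6, the partner of C3 in the new bond. There, the charge on N6 at the transition state of the propyl member, -0.34 e, is more negative than that at the transition state of the cyano member, -0.27 e. Then I go to the nitrogen of the breaking bond, N5, where the charge on N5 at the transition state of the propyl member, -0.31 e, is more negative than that at the transition state of the cyano member, -0.23 e.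

How far have N6-C3 and N5-C1 come? The mean share of their change in bond order that the two forming and breaking bonds have made at the transition state of the propyl member, 48%, is smaller than that at the transition state of the cyano member, 57%. Within one member I can also rank the two bonds: at the transition state of the propyl member, N5-C1 is further along than N6-C3. I check the remaining features of the two saddle points. The two members are about the same in the charge on C1 and the synchronicity, all at the transition state. As for its place on the path, the transition state is central in both members.

Where does the step end? The reaction energy in electronic energy between the reactant and the product, each at its lowest located minimum at ωB97M-V/def2-TZVP//B3LYP-D3(BJ)/def2-SVP in the gas phase for the propyl member, -0.3 kcal/mol, is lower than that for the cyano member, 11.2 kcal/mol.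

Does the charge on N6 go along with the barrier here?

In this pair the lower barrier in electronic energy above the reactant at its lowest located minimum at ωB97M-V/def2-TZVP//B3LYP-D3(BJ)/def2-SVP in the gas phase goes with the more negative charge on N6 at the transition state.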